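Exam question: how high does the barrier of this step come out at each level of theory applied to its saddle point, and how far does each level stand from the level at which the geometry was found?

The ring of atoms in which the bonds change is the ring of six atoms at the saddle point of `O=[N+]([O-])/[CH:1]=[CH:9]/[CH:8]=[CH2:7].C/[N:4]=[CH:3]/C1CC1>>C[N:4]1[C@@H:1]([N+](=O)[O-])[CH:9]=[CH:8][CH2:7][C@H:3]1C1CC1`: C1, C9, C8, C7, C3 and N4, and the transition state has the endo shape.

As drawn, from left to right, this step is a hetero-Diels-Alder reaction of a diene with a heterodienophile.

The diene `[CH2:7]=[CH:8]/[CH:9]=[CH:1]/[N+](=O)[O-]` carries the nitro group on C1 and ends in the methylene carbon C7, while the heterodienophile `C/[N:4]=[CH:3]/C1CC1` has a methyl group on N4 and a cyclopropyl group on C3. Two bonds form, C7-C3 and C1-N4. C8-C9 rises to a double bond, C7-C8 drops to a single bond, C9-C1 drops to a single bond and C3-N4 drops to a single bond. The product `C[N:4]1[C@H:3](C2CC2)[CH2:7][CH:8]=[CH:9][C@@H:1]1[N+](=O)[O-]` is a ring of six atoms in which N4 joins C1, bearing the nitro group, to C3, bearing the cyclopropyl group.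

The saddle point and the minima on both sides were optimised at B3LYP-D3(BJ)/def2-SVP, and every other level is a single point on those geometries. How high is the barrier at that level? What do the other levels give? How far does each of them stand from that first number?

Unless something else is named, an energy here is an electronic energy at B3LYP-D3(BJ)/def2-SVP in the gas phase and a barrier is counted from the separated molecules. The step faces a 17.8 kcal/mol barrier above the separated molecules, in electronic energy at B3LYP-D3(BJ)/def2-SVP in the gas phase. Single points on the same structures come next, one functional after another and, within a functional, one basis set after another. The first of them assigns the step a 31.1 kcal/mol barrier above the separated molecules, in electronic energy at B3LYP/6-31G(d)//B3LYP-D3(BJ)/def2-SVP in the gas phase. The next assigns it a 20.6 kcal/mol barrier above the separated molecules, in electronic energy at ωB97X-D/def2-SVP//B3LYP-D3(BJ)/def2-SVP in the gas phase. The last of the three assigns it a 24.0 kcal/mol barrier above the separated molecules, in electronic energy at ωB97X-D/6-311+G(d,p)//B3LYP-D3(BJ)/def2-SVP in the gas phase.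

What of the whole step, from the two reactants to the product? The geometry's own level gives it a reaction energy that comes to -33.8 kcal/mol between the separate, relaxed molecules of the two sides, in electronic energy at B3LYP-D3(BJ)/def2-SVP in the gas phase. In the same order as before, the first single point gives a reaction energy that comes to -20.1 kcal/mol between the separate, relaxed molecules of the two sides, in electronic energy at B3LYP/6-31G(d)//B3LYP-D3(BJ)/def2-SVP in the gas phase. The next gives a reaction energy that comes to -41.8 kcal/mol between the separate, relaxed molecules of the two sides, in electronic energy at ωB97X-D/def2-SVP//B3LYP-D3(BJ)/def2-SVP in the gas phase. The last gives a reaction energy that comes to -35.4 kcal/mol between the separate, relaxed molecules of the two sides, in electronic energy at ωB97X-D/6-311+G(d,p)//B3LYP-D3(BJ)/def2-SVP in the gas phase.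

Now each barrier against the first number, in that same order of levels. For the first single point, going from B3LYP-D3(BJ)/def2-SVP to B3LYP/6-31G(d)//B3LYP-D3(BJ)/def2-SVP, in electronic energy in the gas phase, raises the barrier, counted from the separated molecules, by 13.3 kcal/mol. For the next, going from B3LYP-D3(BJ)/def2-SVP to ωB97X-D/def2-SVP//B3LYP-D3(BJ)/def2-SVP, in electronic energy in the gas phase, raises the barrier, counted from the separated molecules, by 2.8 kcal/mol. And for the last, going from B3LYP-D3(BJ)/def2-SVP to ωB97X-D/6-311+G(d,p)//B3LYP-D3(BJ)/def2-SVP, in electronic energy in the gas phase, raises the barrier, counted from the separated molecules, by 6.2 kcal/mol.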